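`[c:4]1([NH:3][C:2](=[O:6])[N:5]2[CH2:1]CC[C@@H:7]2C(N(C)Cc2ccc(cc2)C(F)(F)F)=O)ccc(cc1)Cl`

Start with the neighbours of the bond C2-N5. On one end sits the carbonyl C2-O6, and the same carbon carries N3 with its para-chlorophenyl group. On the other end, N5 belongs to a pyrrolidine ring, with the methylene C1 on one side and the ring carbon C7 on the other. C7 bears a tertiary amide, whose nitrogen holds a methyl and a para-(trifluoromethyl)benzyl group. Here is the whole structure: `[c:4]1([NH:3][C:2](=[O:6])[N:5]2[CH2:1]CC[C@@H:7]2C(N(C)Cc2ccc(cc2)C(F)(F)F)=O)ccc(cc1)Cl`. No bond forms or breaks: this is a rotation about the carbon-nitrogen bond of a urea. Picture the pyrrolidine ring swinging around the carbonyl as one unit, with the amide on C7 riding along. All the figures you are about to read have a single origin. The source of energies and coordinates is OrbMol v2 (a neural network potential). Now keep your eye on O6. Which ring carbon keeps it company, and does that partner stay the same? The side of O6 is held by C7 at the outset and by C1 at the finish. How far does each ring carbon travel? The dihedral angle O6-C2-N5-C1 is about 165° at the outset, 66° at the top and about -5° at the finish. The dihedral angle O6-C2-N5-C7 is about 10° at the outset, -55° at the top and about -160° at the finish. What does the arrangement look like partway round? At the top both groups on N5 lean toward O6, one on each face of the carbonyl plane. And N5 itself, what shape does it take during the turn? The angle sum at N5 reads about 335° at the top, against 355° at the outset and 356° at the finish. Only one of the two ways over the top was calculated. You can now turn to the bonds. What does the axis do? C2-N5 goes from 1.37 Å at the outset to 1.43 Å at the top and to 1.37 Å at the finish. Does the carbonyl respond? C2-O6 is 1.21 Å at the top, against 1.22 Å at the outset and 1.22 Å at the finish. And what of the other nitrogen on C2? At the outset C2-N3 is 1.37 Å, at the top 1.36 Å, at the finish 1.39 Å. At the top the tilt about C2-N3, counted from flat, comes to about 0°; it is about 5° at the outset and about 5° at the finish. OrbMol v2 stands in for ωB97M-V in def2-TZVPD. What, then, does the whole swing cost you? The zero is the starting form, in gas-phase electronic energy, save where noted. The ledger reads a climb of 12.7 kcal/mol in electronic energy to the saddle point, then 10.1 kcal/mol in electronic energy for the reverse step. The second minimum sits 2.6 kcal/mol above the first in electronic energy. The free energy of the step at 298 K comes to 2.8 kcal/mol. Add the thermal terms, and you face a barrier of 13.1 kcal/mol in free energy (298 K, one atmosphere, low modes treated after Grimme). A single initial conformer stands behind the barrier.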